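Which groups sit at the reacting atoms in `O=[C:4]([N:1]=[N+:5]=[N-:7])[c:8]1cccc(Cc2ccccc2)c1>>[N:7]#[N:5].O=[C:4]=[N:1][c:8]1cccc(Cc2ccccc2)c1`?

The step drawn here, read from left to right, is a Curtius rearrangement.

The left side is one molecule, an acyl azide. Its carbonyl carbon C4 has three neighbours: the oxygen, joined by a double bond, and N1 and the ring carbon C8, each joined by a single bond. The azide chain runs from N1 through N5 to N7, with a double bond in each link. N5 carries a formal plus charge and N7 a formal minus charge, and the molecule as a whole is neutral. N1 bears only C4 and N5.

What stands around C8? It is a carbon of a benzene ring and bears no hydrogen. One ring carbon separates it from the carbon that carries the only other substituent, a methylene group joined to a phenyl ring. Every bond of that methylene group and of both rings stays as drawn on the two sides of the arrow.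

Which bonds break? There are two, C8-C4 and N1-N5. With C8-C4 gone, the ring carbon parts from the carbonyl carbon. With N1-N5 gone, N5 and N7 stand as a molecule of their own, dinitrogen, in which N5-N7 rises to a triple bond and both formal charges are gone.

Which bond forms? There is one, C8-N1, and the ring carbon bears N1 in the place of C4. In the same step C4-N1 rises to a double bond. The larger product is an isocyanate: C4 holds two double bonds, one to N1 and one to the oxygen, and N1 is the atom that ties the group to the ring.

B3LYP-D3(BJ)/def2-SVP for energies, geometries and harmonic frequencies alike, an ideal gas at 298.15 K and 1 atm; in this class one molecule passes through the saddle point, and barriers count from the reactant at its lowest located minimum. Added here are the changes in zero-point energy and thermal enthalpy and the entropy term, which is minus the temperature times the change in entropy. In electronic energy 40.9 kcal/mol, in free energy 34.8 kcal/mol: this reaction's correction comes to -6.1 kcal/mol. One molecule keeps its translation and nearly all its rotation: the entropy term alone comes to -3.4 kcal/mol. 220 reactions counted for the class: a median correction of -3.6 kcal/mol, four in five between -4.9 kcal/mol and -3.1 kcal/mol; here it lies under that range. A margin of 1.3 kcal/mol around the electronic barrier less 3.6 kcal/mol took in at least four in five of these reactions: keep it for a further reaction. Here: 37.3 kcal/mol with the median correction, 34.8 kcal/mol by the calculation: 2.5 kcal/mol apart, outside the margin. With the geometries unchanged, a better level, ωB97M-V/def2-TZVP, gives this step an electronic barrier of 31.8 kcal/mol.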